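What bonds have to be made and broken, between which labelled atoms, and what does each molecule bring to the product in `CC=[C:7]=[O:8].CC[C:3](C)=[C:1]=O>>C/C=[C:7]1\[O:8][C:1](=O)[C@@:3]1(C)CC`?

As drawn, from left to right, this step is a [2+2] cycloaddition of two ketenes to a 4-alkylidene beta-lactone (the diketene type).

New on the product side are C3-C7 and C1-O8. Gone are two double bonds: C3-C1 drops to a single bond, and C7-O8 drops to a single bond. No pair of atoms bonded on the left stands unbonded on the right.

The molecule `CC=[C:7]=[O:8]` is a ketene with C7 as its central carbon. C7 is doubly bonded to O8 on one side and, on the other, to a carbon bearing a methyl group and a hydrogen. The molecule `CC[C:3](C)=[C:1]=O` is also a ketene, with C1 as its central carbon. C1 is doubly bonded to its own oxygen and to C3, and C3 carries a methyl group and an ethyl group.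

The product `C/C=[C:7]1\[O:8][C:1](=O)[C@@:3]1(C)CC` has a four-membered ring of C7, O8, C1 and C3. In this ring, C1 is the carbonyl carbon of a lactone and O8 is the ring oxygen between C1 and C7. C3 is drawn with a defined configuration, and the exocyclic double bond at C7 with a defined geometry.

All energies are electronic energies in the gas phase; a reaction energy is the difference between the separate, relaxed molecules of the two sides; both levels are run on one set of geometries, from B3LYP-D3(BJ)/def2-SVP.

For this step the calculation gives a reaction energy of -34.7 kcal/mol at B3LYP-D3(BJ)/def2-SVP and of -28.0 kcal/mol at B3LYP-D3(BJ)/def2-TZVP: the reaction energy shifts by +6.7 kcal/mol.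

Within the class, over 134 counted steps, the shift has a median of +6.4 kcal/mol, eight of ten from +5.9 kcal/mol to +7.2 kcal/mol; this step is among those counted and lies inside that span.

For a further step in this class, add 6.4 kcal/mol to its reaction energy at B3LYP-D3(BJ)/def2-SVP to estimate the one at B3LYP-D3(BJ)/def2-TZVP, with a margin of 0.8 kcal/mol, that span's farthest reach from its median; the margin is on the shift between the two levels alone, not on how accurate either level is.

Worked on this step, -34.7 kcal/mol plus 6.4 kcal/mol makes -28.3 kcal/mol; at B3LYP-D3(BJ)/def2-TZVP the calculation gives -28.0 kcal/mol, a gap of 0.3 kcal/mol, inside the margin. On the same geometries the more reliable ωB97M-V/def2-TZVP gives this step a reaction energy of -35.6 kcal/mol.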